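`CC(C)Oc1cc[c:8]([O:9][C:5](C)=[S:3])cc1`

C8-S3 and C8-O9 are the two bonds to track in `CC(C)Oc1cc[c:8]([O:9][C:5](C)=[S:3])cc1>>CC(C)Oc1cc[c:8]([S:3][C:5](C)=[O:9])cc1`. C8-S3 has to form and C8-O9 has to break, which moves the ring carbon C8 from oxygen to sulfur.

As drawn, from left to right, this step is a 1,3 shift of an aryl group from oxygen to sulfur in O-aryl thiono compounds.

Structure check. C8 is a carbon of a benzene ring, and the isopropoxy group stands on the ring carbon para to it. On the other side is C5, which carries a methyl group and is bonded to both O9 and S3 at both ends of the reaction. As drawn, O9-C5 rises to a double bond and C5-S3 drops to a single bond in the same step.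

Open questions for later me: is there an intermediate on the way? How long are the two bonds at the saddle point, and how far has each changed there? What happens at C5? Where does the saddle point lie between the two ends? What do the charges on the two heteroatoms do? How high is the climb, and where does the step end?

On the intermediate: the path has a single stage.

For reference, the two ends of the path have C8-O9 at 1.39 Å at the reactant end of the path and C8-S3 at 1.78 Å at the product end of the path. The optimised saddle point has C8-S3 at 2.32 Å and C8-O9 at 1.89 Å at the transition state.

By bond order is meant the Wiberg bond order in the IAO basis, by charge the IAO charge, at B3LYP-D3(BJ)/def2-SVP. C8-S3 has made 51% of its change in bond order at the transition state, and C8-O9 has made 56% of its change in bond order. As bond orders, the same structure has a bond order of 0.52 for C8-S3 and a bond order of 0.41 for C8-O9.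

And the two bonds at C5? The calculation has a bond order of 1.50 for O9-C5 and a bond order of 1.37 for C5-S3.

Now the position of the saddle point. On average the two forming and breaking bonds stand at 54% of their change in bond order, and the saddle point is central.

Next, the charges on the two atoms that trade places on C8. On S3 the calculation has a charge of -0.15 e on S3 at the reactant end of the path, then a charge of -0.06 e on S3 at the transition state. On O9 it has a charge of -0.28 e on O9 at the reactant end of the path, then a charge of -0.35 e on O9 at the transition state.

Now the height. Unless something else is named, an energy here is an electronic energy at M06-2X/def2-TZVP on geometries from B3LYP-D3(BJ)/def2-SVP in the gas phase and a barrier is counted from the reactant at its lowest located minimum. With the saddle point and the minima on both sides kept as optimised at B3LYP-D3(BJ)/def2-SVP, the barrier in electronic energy above the reactant at its lowest located minimum in the gas phase comes to 44.0 kcal/mol at B3LYP-D3(BJ)/def2-SVP, 43.8 kcal/mol at B3LYP/6-31G(d), 46.2 kcal/mol at ωB97X-D/6-311+G(d,p), 46.7 kcal/mol at ωB97X-D/def2-TZVP and 49.1 kcal/mol at M06-2X/def2-TZVP.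

Does a polar continuum around the molecule shift that climb? At B3LYP-D3(BJ)/def2-SVP, in electronic energy, the SMD (solvation model based on density) continuum model of acetonitrile in place of the gas phase moves the barrier, counted from the reactant at its lowest located minimum, by 0.1 kcal/mol: the two values count as about the same.

And where does the step end? It closes with a -11.8 kcal/mol reaction energy at M06-2X/def2-TZVP//B3LYP-D3(BJ)/def2-SVP in the gas phase, in electronic energy, between the reactant and the product, each at its lowest located minimum.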